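In `c1cc([C:4](=[O:1])[CH2:2][B:9]2OCCCO2)ccn1>>c1cc([C:4]([O:1][B:9]2OCCCO2)=[CH2:2])ccn1` the bond to be made is B9-O1 and the bond to be broken is B9-C2. As drawn, from left to right, this step is a 1,3-shift of boron from carbon to oxygen in an alpha-boryl ketone. The molecule on the left is a ketone: C4 carries the doubly bonded O1, a pyridine ring and the methylene carbon C2. The ring nitrogen stands opposite the ring carbon that is joined to the carbonyl group. O1 has C4 as its one bonded partner. Besides C4, the carbon C2 bears two hydrogen atoms and B9. B9 is the boron of a cyclic boronic ester, and its three neighbours on this side are C2 and two ring oxygen atoms. The boron ring is six-membered: one boron atom, two oxygen atoms and a chain of three methylene carbons.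

The molecule on the right is the borate ester of an enol, in which O1 bridges C4 and B9. C2-C4 rises to a double bond, and C4-O1 drops to a single bond. C2 is now a methylene end, bearing its two hydrogen atoms and doubly bonded to C4. C4 has three neighbours on this side: C2, O1 and the pyridine ring. The three neighbours of B9 are now all oxygen atoms: O1 and the two oxygen atoms of its ring. A reaction energy is the difference between the reactant and the product, each at its lowest located minimum; the energies are electronic, in the gas phase; the two levels differ in how the energy is computed, not in the structures: the geometries are those of B3LYP-D3(BJ)/def2-SVP. This step's reaction energy reads -13.9 kcal/mol at M06-2X/def2-TZVP and -10.3 kcal/mol at ωB97M-V/def2-TZVP; that is a shift of +3.6 kcal/mol. In this class, with 88 steps counted, the shift has its median at +3.2 kcal/mol; +2.5 kcal/mol to +3.7 kcal/mol holds eight of ten; this step, one of those counted, lies inside that span. For a further step of this class, add 3.2 kcal/mol to its reaction energy at M06-2X/def2-TZVP to estimate the one at ωB97M-V/def2-TZVP, usually to within 0.7 kcal/mol, as far as that span reaches from the median; what the margin covers is the shift's spread among the counted steps, not the error of either level. For this step the rule yields -13.9 kcal/mol plus 3.2 kcal/mol, that is -10.7 kcal/mol, against -10.3 kcal/mol at ωB97M-V/def2-TZVP; the difference, 0.4 kcal/mol, is inside the margin; the rule aside, 3.6 kcal/mol separates the value at M06-2X/def2-TZVP from the value at ωB97M-V/def2-TZVP.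

How often such an estimate holds was counted on some computed cases of the class; for further cases it may hold less often.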